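`C/[C:9](=[N:1]\c1ccc(Cl)cc1)[O:6][c:5]1ccccc1`

The bonds to be made and broken, C5-N1 and C5-O6, are read off the reaction `C/[C:9](=[N:1]\c1ccc(Cl)cc1)[O:6][c:5]1ccccc1>>C[C:9]([N:1](c1ccc(Cl)cc1)[c:5]1ccccc1)=[O:6]`.

As drawn, from left to right, this step is a Chapman rearrangement.

On the left stands an open-chain imidate. Its central carbon, C9, carries a methyl group and two heteroatoms: N1 through a double bond and O6 through a single bond. N1 has one further partner, a para-chlorophenyl ring, attached through a ring carbon. O6 also has one further partner, a phenyl ring, attached through its ring carbon C5. The reacting atoms thereby form a chain that runs N1, C9, O6, C5, with an aryl group on N1 at one end and C5 as part of its own six-membered ring at the other.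

On the right stands an amide, an isomer of the molecule on the left. Both molecules are neutral as drawn, and neither has a formal charge on any atom. The phenyl carbon C5 passes from O6 to N1. O6-C9 rises to a double bond, which makes O6 a carbonyl oxygen bound to C9 alone. C9-N1 drops to a single bond. N1 now carries three carbon partners: C9, the ring carbon of the para-chlorophenyl group, and C5. Its two aryl groups differ by the chlorine atom on one of them. C5, which has oxygen as its partner outside the ring on the left, has nitrogen in that position on the right.

All energies are electronic energies in the gas phase; a reaction energy is the difference between the reactant and the product, each at its lowest located minimum; both levels are run on one set of geometries, from B3LYP-D3(BJ)/def2-SVP.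

The reaction energy of this step is -16.1 kcal/mol at B3LYP-D3(BJ)/def2-SVP, -14.9 kcal/mol at B3LYP-D3(BJ)/def2-TZVP: the reaction energy shifts by +1.2 kcal/mol.

For this class (151 counted steps), the median shift is +1.0 kcal/mol, with eight of ten between +0.2 kcal/mol and +1.6 kcal/mol; this step is among those counted and lies inside that span.

For a further step of this class, the estimate of the reaction energy at B3LYP-D3(BJ)/def2-TZVP is the value at B3LYP-D3(BJ)/def2-SVP plus 1.0 kcal/mol, allowing 0.8 kcal/mol (how far the span above reaches from its median); such a margin covers the move from one level to the other and says nothing of the error left at the second.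

Applied to this step, the rule turns -16.1 kcal/mol into -15.1 kcal/mol (plus 1.0 kcal/mol), against -14.9 kcal/mol at B3LYP-D3(BJ)/def2-TZVP, 0.2 kcal/mol away, inside the margin.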